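Notes to self: swap one group on this bridged ring from trifluoromethyl to methyl, methylthio or ethyl, and how high is the barrier to losing nitrogen in each case?

Start with what all four members share, using the trifluoromethyl member, `C[C@@H]1[C@@H](C(F)(F)F)[C@H:5]2[CH:3]=[N:7][C@:1]1(C)[N:6]=[N:9]2`, as the drawing to think with. C1 and C5 are the bridgeheads. Three bridges link them: N6 and N9 with a double bond between them, C3 and N7 with a double bond between them, and a pair of saturated carbons. C1 also carries a methyl group, and C5 carries a hydrogen.

The whole step is `C[C@@H]1[C@@H](C(F)(F)F)[C@H:5]2[CH:3]=[N:7][C@:1]1(C)[N:6]=[N:9]2>>C[C@@H]1[C@@H](C(F)(F)F)[CH:5]=[CH:3][N:7]=[C:1]1C.[N:9]#[N:6]`. Two bonds break, C1-N6 and N9-C5, and no new link between separate atoms forms. The remaining bonds reorganise around the old bridge. C1-N7 rises to a double bond, C5-C3 rises to a double bond, and C3-N7 drops to a single bond. N6-N9 rises to a triple bond, and those two atoms leave as `N#N`. The ring left behind, `CC1=NC=C[C@H](C(F)(F)F)[C@H]1C`, has six atoms. The two saturated carbons stay saturated throughout.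

Now the differences. The other three reactants are the methyl member, `C[C@@H]1[C@@H](C)[C@:1]2(C)[N:7]=[CH:3][C@H:5]1[N:9]=[N:6]2`, the methylthio member, `CS[C@@H]1[C@@H:5]2[CH:3]=[N:7][C@@:1](C)([N:6]=[N:9]2)[C@H]1C`, and the ethyl member, `CC[C@@H]1[C@@H](C)[C@:1]2(C)[N:7]=[CH:3][C@H:5]1[N:9]=[N:6]2`. In every drawing, the saturated carbon joined to C1 bears a methyl group. The varied group stands on the saturated carbon joined to C5. Its first atom is therefore two bonds from C5, one end of a breaking bond, and it belongs to neither of the bridges that change their bonding.

Grouping by that first atom gives two sets: carbon in the trifluoromethyl, methyl and ethyl members, sulfur in the methylthio member. Within the carbon set, the trifluoromethyl group carries three fluorines, whereas the methyl and ethyl groups carry hydrogens.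

What does it cost to reach the saddle point? One convention comes first: what follows is electronic energy at ωB97M-V/def2-TZVP on geometries from B3LYP-D3(BJ)/def2-SVP in the gas phase wherever nothing else is named, with each barrier counted from the reactant at its lowest located minimum. Start with the first pair: the barrier in electronic energy above the reactant at its lowest located minimum at ωB97M-V/def2-TZVP//B3LYP-D3(BJ)/def2-SVP in the gas phase for the trifluoromethyl member, 10.1 kcal/mol, and that for the methyl member, 10.6 kcal/mol, are about the same. The sulfur group meets the ethyl group in the second pair: the barrier in electronic energy above the reactant at its lowest located minimum at ωB97M-V/def2-TZVP//B3LYP-D3(BJ)/def2-SVP in the gas phase for the methylthio member, 9.7 kcal/mol, is lower than that for the ethyl member, 10.9 kcal/mol. Across all four, the calculation spans a range of 1.2 kcal/mol between the lowest and the highest value of the barrier in electronic energy above the reactant at its lowest located minimum at ωB97M-V/def2-TZVP//B3LYP-D3(BJ)/def2-SVP in the gas phase in the series. Beside it stands a range of 1.5 kcal/mol between the lowest and the highest value of the barrier in electronic energy above the reactant at its lowest located minimum at B3LYP-D3(BJ)/def2-SVP in the gas phase in the series.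

Which other quantity changes from one member to the next? Take the overall energy of the step, one member at a time. Losing nitrogen from the trifluoromethyl reactant comes with a reaction energy of -35.3 kcal/mol in electronic energy between the separate, relaxed molecules of the two sides at ωB97M-V/def2-TZVP//B3LYP-D3(BJ)/def2-SVP in the gas phase for the trifluoromethyl member. The methyl reactant has a reaction energy of -34.5 kcal/mol in electronic energy between the separate, relaxed molecules of the two sides at ωB97M-V/def2-TZVP//B3LYP-D3(BJ)/def2-SVP in the gas phase for the methyl member. With sulfur on the ring, the calculation has a reaction energy of -35.2 kcal/mol in electronic energy between the separate, relaxed molecules of the two sides at ωB97M-V/def2-TZVP//B3LYP-D3(BJ)/def2-SVP in the gas phase for the methylthio member. The remaining value is a reaction energy of -34.1 kcal/mol in electronic energy between the separate, relaxed molecules of the two sides at ωB97M-V/def2-TZVP//B3LYP-D3(BJ)/def2-SVP in the gas phase for the ethyl member.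

Next, where on the way from reactant to products does the saddle point stand? Bond orders answer that, and the bond orders are of Wiberg's kind, in the IAO basis, at B3LYP-D3(BJ)/def2-SVP. For the series as a whole, the transition state is early in all four members.

Then the two breaking bonds, member by member. On average the two breaking bonds stand at 38% of their change in bond order at the transition state of the trifluoromethyl member, and N9-C5 and C1-N6 are about equally far along at the transition state of the trifluoromethyl member. With the sulfur group in place, on average the two breaking bonds stand at 37% of their change in bond order at the transition state of the methylthio member, and N9-C5 and C1-N6 are about equally far along at the transition state of the methylthio member. On average the two breaking bonds stand at 39% of their change in bond order at the transition state of the methyl member, and at the transition state of the methyl member, N9-C5 and C1-N6 are about equally far along. For the ethyl group, on average the two breaking bonds stand at 39% of their change in bond order at the transition state of the ethyl member, and at the transition state of the ethyl member, N9-C5 and C1-N6 are about equally far along.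

Distances are a separate question from bond orders. How do the two stretched bonds compare in the optimised saddle points? C1-N6 at the transition state of the trifluoromethyl member, 1.80 Å, is shorter than N9-C5, 1.85 Å, and N9-C5 at the transition state of the methylthio member, 1.84 Å, is longer than C1-N6, 1.78 Å. C1-N6 at the transition state of the methyl member, 1.81 Å, and N9-C5, 1.84 Å, are about the same, and C1-N6 at the transition state of the ethyl member, 1.81 Å, and N9-C5, 1.84 Å, are about the same.

One quantity remains: how evenly do the two bonds change? The first two values are a synchronicity of 0.97 at the transition state of the trifluoromethyl member and a synchronicity of 0.95 at the transition state of the methylthio member. The other two are a synchronicity of 0.99 at the transition state of the methyl member and a synchronicity of 0.99 at the transition state of the ethyl member.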